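Start with what the drawing settles: `C/[N+:3]([O-:4])=[CH:2]/c1ccccc1Cl.C/[CH:7]=[CH:9]/C=O>>C[N:3]1[O:4][C@H:7](C)[C@@H:9](C=O)[C@@H:2]1c1ccccc1Cl`. C2 carries an ortho-chlorophenyl ring and a double bond to N3, and N3 carries a methyl group and O4. On the alkene, C7 carries a methyl group and C9 carries the formyl group. As drawn, from left to right, this step is a 1,3-dipolar cycloaddition of a nitrone to an alkene. C2-C9 and O4-C7 are the new bonds, and they close a five-membered ring in the product. C2-N3 drops to a single bond. C9-C7 drops to a single bond. The saddle point in question is endo, with the formyl group s-cis to the reacting C9-C7 double bond.

What can be argued from the structures alone? The forecaster reasoned that the formyl group would lower the empty orbital of the alkene. It thought that the aryl ring on C2 and the methyl group on C7 would add cost to the climb. The forecaster reasoned that two sigma bonds would replace two pi bonds. It thought that the step would give up conjugation and create a weak nitrogen-oxygen single bond, though it was mistaken to count that bond as new: N3-O4 is already present in the nitrone, where it is drawn single. It concluded that the step should still release energy.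

Before a number can mean anything, its terms need fixing: energies are given in electronic energy at ωB97M-V/def2-TZVP//B3LYP-D3(BJ)/def2-SVP in the gas phase and a barrier is counted from the separated molecules, unless something else is named. How high is the barrier, then? The calculation puts it at a barrier of 7.0 kcal/mol at ωB97M-V/def2-TZVP//B3LYP-D3(BJ)/def2-SVP in the gas phase, in electronic energy, above the separated molecules. The blind forecast of 14.0 kcal/mol for the barrier in electronic energy above the separated molecules at ωB97M-V/def2-TZVP//B3LYP-D3(BJ)/def2-SVP in the gas phase proved 7.0 kcal/mol too high.

The next thing to ask is where the count starts. The two partners also meet in a complex at the reactant end of the path. That minimum gives a barrier of 14.9 kcal/mol at ωB97M-V/def2-TZVP//B3LYP-D3(BJ)/def2-SVP in the gas phase, in electronic energy, above the complex of the two partners. The same question can be put at the level of the geometry. How far apart do the two zeros lie there? Counted from the complex of the two partners the barrier in electronic energy at B3LYP-D3(BJ)/def2-SVP in the gas phase is 11.4 kcal/mol higher than counted from the separated molecules. The depth of the complex is no sharp number here: in a double-zeta basis close partners borrow each other's basis functions, and that lowers both the complex and the transition state by a few kcal/mol against the separated molecules.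

What does the method contribute once the structures are held fixed? Consider the count from the separated molecules. Level after level on the same structures (the saddle point and the minima on both sides, from B3LYP-D3(BJ)/def2-SVP), the barrier in electronic energy above the separated molecules in the gas phase reads 2.9 kcal/mol at B3LYP-D3(BJ)/def2-SVP, 2.6 kcal/mol at M06-2X/6-31G(d), 7.2 kcal/mol at PBE0-D3(BJ)/def2-TZVP and 7.0 kcal/mol at ωB97M-V/def2-TZVP. How far does each change move the number from the geometry's own level? In electronic energy in the gas phase, the change from B3LYP-D3(BJ)/def2-SVP to M06-2X/6-31G(d)//B3LYP-D3(BJ)/def2-SVP moves the barrier, counted from the separated molecules, by 0.3 kcal/mol: the two values count as about the same. In electronic energy in the gas phase, the change from B3LYP-D3(BJ)/def2-SVP to PBE0-D3(BJ)/def2-TZVP//B3LYP-D3(BJ)/def2-SVP raises the barrier, counted from the separated molecules, by 4.3 kcal/mol.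

And what does a surrounding continuum do? Going from the gas phase to a conductor-like polarizable continuum model of acetonitrile at B3LYP-D3(BJ)/def2-SVP, in electronic energy, raises the barrier, counted from the separated molecules, by 4.2 kcal/mol. With the second model of that solvent, going from the gas phase to the SMD (solvation model based on density) continuum model of acetonitrile at B3LYP-D3(BJ)/def2-SVP, in electronic energy, raises the barrier, counted from the separated molecules, by 4.6 kcal/mol. For toluene, going from the gas phase to a conductor-like polarizable continuum model of toluene at B3LYP-D3(BJ)/def2-SVP, in electronic energy, raises the barrier, counted from the separated molecules, by 2.3 kcal/mol. The second model of toluene completes the set: going from the gas phase to the SMD (solvation model based on density) continuum model of toluene at B3LYP-D3(BJ)/def2-SVP, in electronic energy, raises the barrier, counted from the separated molecules, by 3.4 kcal/mol.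

Where does the step lead? The calculation ends on a -29.4 kcal/mol reaction energy at ωB97M-V/def2-TZVP//B3LYP-D3(BJ)/def2-SVP in the gas phase, in electronic energy, between the separate, relaxed molecules of the two sides. The blind forecast of -28.0 kcal/mol for the reaction energy in electronic energy between the separate, relaxed molecules of the two sides at ωB97M-V/def2-TZVP//B3LYP-D3(BJ)/def2-SVP in the gas phase proved 1.4 kcal/mol too high, which counts as a hit. The path itself has a -21.6 kcal/mol reaction energy at ωB97M-V/def2-TZVP//B3LYP-D3(BJ)/def2-SVP in the gas phase, in electronic energy, between the minima at the two ends of the path. The geometry's own method has a -11.2 kcal/mol reaction energy at B3LYP-D3(BJ)/def2-SVP in the gas phase, in electronic energy, between the minima at the two ends of the path.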